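`O=[C:5]=[CH2:6].CCO[CH:2]=[CH2:4]>>CCO[CH:2]1[CH2:6][C:5](=O)[CH2:4]1`

`O=[C:5]=[CH:6]Br.CCO[CH:2]=[CH2:4]>>CCO[C@H:2]1[C@H:6](Br)[C:5](=O)[CH2:4]1`

One class holds both reactions shown: taken from left to right as drawn, either one is a [2+2] cycloaddition of a ketene with an alkene to a cyclobutanone.

Of the two hydrogens on C6 in the hydrogen member, one is a bromine atom in the bromo member, and that is the single change. On the left-hand side, the hydrogen member has ketene and ethyl vinyl ether, and the bromo member has bromoketene and the same ether. On the right-hand side, each member has one molecule, a cyclobutanone with its ketone carbon at C5 and an ethoxy group on C2. In both members, the right-hand side has two bonds that the left-hand side lacks, C6-C2 and C5-C4. The double bonds C6-C5 and C4-C2 of the left-hand side are gone: each drops to a single bond. The bromine stands on an atom whose bonds change, on both sides. On the left, C6 is the end carbon of bromoketene. On the right, C6 is a ring carbon between C5 and C2.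

One definition serves both members: right-hand side less left-hand side, taken between the separate, relaxed molecules of the two sides; which member has the lower, that is the more negative, reaction energy is said only for differences above 1.0 kcal/mol; the reaction energies compared are electronic ones, for the gas phase; the same structures, those optimised at B3LYP-D3(BJ)/def2-SVP, are used at both levels.

At B3LYP-D3(BJ)/def2-SVP the hydrogen member shows a reaction energy of -22.8 kcal/mol, the bromo member one of -31.0 kcal/mol; the two differ by 8.2 kcal/mol, with the bromo member the lower.

For the reaction energy at ωB97M-V/def2-TZVP the calculation returns -23.2 kcal/mol for the hydrogen member and -31.6 kcal/mol for the bromo member; the difference comes to 8.4 kcal/mol, and the lower value belongs to the bromo member.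

On paper, the bromo member's reaction forwards and the hydrogen member's backwards add up to an exchange, whose energy is the bromo member's reaction energy less the hydrogen member's.

As the level changes, the hydrogen member's reaction energy shifts by -0.4 kcal/mol, the bromo member's by -0.6 kcal/mol: the difference goes from -8.2 kcal/mol to -8.4 kcal/mol, a change of 0.2 kcal/mol.

From 53 reactions of this class 40 pairs were formed and counted: signs aside, the median is 0.8 kcal/mol for a reaction energy's shift and 0.4 kcal/mol for a difference's change, and 0.7 kcal/mol bounds the change in eight pairs out of ten; 36 pairs can be ranked at B3LYP-D3(BJ)/def2-SVP, and at ωB97M-V/def2-TZVP the ranking is unchanged in 36, reversed in none and lost, as too close, in none; this pair was itself counted for the class.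

For one more pair from the class, the difference at B3LYP-D3(BJ)/def2-SVP is kept as the estimate at ωB97M-V/def2-TZVP, with 0.7 kcal/mol either way covering eight cases out of ten; the lower member stays the lower in 36 of 36 pairs that can be ranked; one reaction energy alone shifts by 0.8 kcal/mol in the median, at least double the 0.4 kcal/mol of a difference; agreement between the two settings is counted; the accuracy of either level is a separate matter.

For this pair the rule is off by 0.2 kcal/mol, a miss within the 0.7 kcal/mol that covers eight pairs in ten; the ranking is the same both times: the bromo member lies lower at B3LYP-D3(BJ)/def2-SVP and at ωB97M-V/def2-TZVP.

How often such an estimate holds was counted on some computed cases of the class; for further cases it may hold less often.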